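`CCC[C:5]([C-:9](C#N)[N+:7](c1ccccc1)=[CH2:6])=[O:8]`

The two substrates differ in one group: the substituent on C5 is a propyl chain in one and a cyanomethyl group in the other. The propyl reaction as drawn is `CCC[C:5]([C-:9](C#N)[N+:7](c1ccccc1)=[CH2:6])=[O:8]>>CCC[C:5]1=[C:9](C#N)[N:7](c2ccccc2)[CH2:6][O:8]1`, and the cyanomethyl substrate is `[CH2:6]=[N+:7](c1ccccc1)[C-:9](C#N)[C:5](=[O:8])CC#N`. The phenyl ring on N7, the cyano group on C9 and the methylene end C6 are shared.

In the drawing, O8 bonds to C6, and the new C6-O8 bond closes a ring through C5, C9 and N7. In the same step C5-O8 drops to a single bond, C9-C5 rises to a double bond and N7-C6 drops to a single bond. C5 picks up no new neighbour, but it is bonded to O8, the atom that takes up the new bond. The varied group therefore stands on an atom of the new ring, right next to the ring closure.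

What does swapping the group do to the barrier? How long is C6-O8 at each transition state? Where does each step end?

The setting, unless another is named: electronic energy, ωB97M-V/def2-TZVP//B3LYP-D3(BJ)/def2-SVP, the gas phase, with a barrier measured from the reactant at its lowest located minimum. Start with the barrier, the number anyone planning this closure wants. In the calculation, from the cyanomethyl member to the propyl member the barrier in electronic energy above the reactant at its lowest located minimum at ωB97M-V/def2-TZVP//B3LYP-D3(BJ)/def2-SVP in the gas phase goes down by 1.7 kcal/mol, from 5.9 kcal/mol to 4.2 kcal/mol.

Next come the transition states themselves. Bond orders are Wiberg bond orders in the IAO basis, at B3LYP-D3(BJ)/def2-SVP. As for position along the path, the transition state is early in both members.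

Now the end of the step. For the two ring products, the calculation has it that the reaction energy in electronic energy between the reactant and the product, each at its lowest located minimum at ωB97M-V/def2-TZVP//B3LYP-D3(BJ)/def2-SVP in the gas phase for the cyanomethyl member, -8.8 kcal/mol, is higher than that for the propyl member, -13.7 kcal/mol.

Back to the new bond, the one that closes the ring. In the optimised structures, C6-O8 at the transition state of the propyl member, 2.06 Å, is longer than that bond at the transition state of the cyanomethyl member, 1.97 Å.

Does the C6-O8 distance at the transition state go along with the barrier here?

In this pair the lower barrier in electronic energy above the reactant at its lowest located minimum at ωB97M-V/def2-TZVP//B3LYP-D3(BJ)/def2-SVP in the gas phase goes with the longer C6-O8 distance at the transition state.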